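Let us put the two molecules on the board and read them as drawn. On the left stands the ring molecule, `O=C1CC[N+:8](=[CH2:4])[N-:5]1`. Its ring has five atoms: N5, N8, two methylene carbons and a carbonyl carbon. N5 carries the formal negative charge and sits directly beside the carbonyl carbon. N8 carries the formal positive charge and holds a double bond out of the ring to C4, a bare methylene end. On the right stands `c1coc([C:7]#[CH:6])c1`, and its triple bond joins two different carbons. C6 bears a hydrogen, and C7 bears the furan ring, attached through the ring carbon next to the oxygen.

That leaves us two ends on the ring molecule, C4 and N5, and two ends on the triple bond, C6 and C7. Two pairings are open to us. On the substituted carbon at nitrogen path, C4-C6 forms and N5-C7 forms, which gives `O=C1CC[N:8]2[CH2:4][CH:6]=[C:7](c3ccco3)[N:5]12`, with the furan ring on the carbon bonded to N5. On the substituted carbon at carbon path, C4-C7 forms and N5-C6 forms, which gives `O=C1CC[N:8]2[CH2:4][C:7](c3ccco3)=[CH:6][N:5]12`, with the furan ring on the carbon bonded to C4. On either path C4-N8 drops to a single bond and C6-C7 drops to a double bond.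

Now comes what a forecaster would make of these structures. The forecaster reasoned that C4 would be the electrophilic iminium end and that N5 would be the nucleophilic end. It reasoned that the acyl group would pull density from N5, and that the dipole would therefore act mainly as an acceptor at C4. The forecaster expected that the furan ring would make the filled orbital of the triple bond largest on C6. It also expected that positive charge would develop on C7, where the furan ring could spread it. The forecaster argued that bonding C4 to C7 would leave positive character on C6 with nothing to stabilise it. The forecaster expected that the substituted carbon at nitrogen path would have the lower barrier. It guessed a definite size for the gap between the two transition states as well.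

Here the level is ωB97M-V/def2-TZVP//B3LYP-D3(BJ)/def2-SVP in the gas phase, energies are told in electronic energy and a barrier is measured from the separated molecules, save where something else is named. As for the ordering of the two barriers, the blind forecast that the substituted carbon at nitrogen path would have the lower barrier does not hold: the barrier in electronic energy above the separated molecules at ωB97M-V/def2-TZVP//B3LYP-D3(BJ)/def2-SVP in the gas phase on the substituted carbon at nitrogen path, 10.1 kcal/mol, is higher than that on the substituted carbon at carbon path, 7.1 kcal/mol. The blind forecast of 3.0 kcal/mol for the gap by which the substituted carbon at nitrogen path would lie below the other, both barriers taken in electronic energy above the separated molecules at ωB97M-V/def2-TZVP//B3LYP-D3(BJ)/def2-SVP in the gas phase, came out 6.0 kcal/mol too large.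

The substituted carbon at carbon path is favoured over the substituted carbon at nitrogen path, of the paths computed. In the calculation, the barrier in electronic energy above the separated molecules at ωB97M-V/def2-TZVP//B3LYP-D3(BJ)/def2-SVP in the gas phase of the substituted carbon at carbon path lies 3.0 kcal/mol below that of the substituted carbon at nitrogen path.

What do the two saddle points look like? We take the forming bonds one path at a time. For our yardstick, by bond order is meant the Wiberg bond order in the IAO basis, at B3LYP-D3(BJ)/def2-SVP.

We start with the pairing that puts the furan ring beside N5. C4-C6 has covered 37% of the way to its product bond order at the transition state of the substituted carbon at nitrogen path, and N5-C7 has covered 14% of the way to its product bond order. At the transition state of the substituted carbon at nitrogen path, N5-C7 is less advanced than C4-C6.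

We turn to the pairing that puts the furan ring beside C4. C4-C7 has covered 29% of the way to its product bond order at the transition state of the substituted carbon at carbon path, and N5-C6 has covered 27% of the way to its product bond order. At the transition state of the substituted carbon at carbon path, C4-C7 and N5-C6 are about equally far along.

Now we set the two saddle points side by side, one question at a time. Where do they stand along the path? The transition state is early in both paths. For each pair of forming bonds, the mean share of their change in bond order that the two forming bonds have made at the transition state of the substituted carbon at nitrogen path, 26%, and that at the transition state of the substituted carbon at carbon path, 28%, are about the same. As for the balance within each pair, the synchronicity at the transition state of the substituted carbon at nitrogen path, 0.53, is smaller than that at the transition state of the substituted carbon at carbon path, 0.96.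

Next we look at the other end of each path, the two products on the board. The reaction energy in electronic energy between the separate, relaxed molecules of the two sides at ωB97M-V/def2-TZVP//B3LYP-D3(BJ)/def2-SVP in the gas phase on the substituted carbon at nitrogen path, -60.0 kcal/mol, is higher than that on the substituted carbon at carbon path, -62.0 kcal/mol.

Last, we return to the barriers and change the energy method alone. The barrier in electronic energy above the separated molecules at B3LYP-D3(BJ)/def2-SVP in the gas phase on the substituted carbon at nitrogen path, 3.7 kcal/mol, and that on the substituted carbon at carbon path, 3.1 kcal/mol, are about the same.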